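`O=[N+]([O-])c1cccc([C:5]([CH:9]=[CH2:4])=[N+:6]=[N-:2])c1`

In this case the diazo carbon C5 carries two groups: a vinyl group, made up of C9 and C4, and a phenyl ring with a nitro group in the meta position. C4 is the methylene end of the vinyl group. N2 is the terminal nitrogen of the diazo group, bonded to N6, which in turn is bonded to C5. The two ends of this chain of five atoms, C4 and N2, are the atoms to be joined. The reaction in question is `O=[N+]([O-])c1cccc([C:5]([CH:9]=[CH2:4])=[N+:6]=[N-:2])c1>>O=[N+]([O-])c1cccc([C:5]2=[CH:9][CH2:4][N:2]=[N:6]2)c1`.

As drawn, from left to right, this step is a 1,5-electrocyclisation of a vinyldiazo compound to a 3H-pyrazole.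

C4-N2 forms, C4-C9 and C5-N6 drop to single bonds, and C9-C5 rises to a double bond. The product contains a five-membered ring that bears the same aryl group.

How high is the barrier to this closure, and what number does the same saddle point take in another kind of energy or at another level? For the discussion that comes, the level is ωB97M-V/def2-TZVP//B3LYP-D3(BJ)/def2-SVP in the gas phase and the energies are given in electronic energy, unless something else is named; a barrier is counted from the reactant at its lowest located minimum. The step has a 24.6 kcal/mol barrier in electronic energy above the reactant at its lowest located minimum at ωB97M-V/def2-TZVP//B3LYP-D3(BJ)/def2-SVP in the gas phase.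

The first term to include is the zero-point energy, and with it the step has a 23.7 kcal/mol barrier in electronic energy with zero-point energy above the reactant at its lowest located minimum at ωB97M-V/def2-TZVP//B3LYP-D3(BJ)/def2-SVP in the gas phase. The next kind of energy is enthalpy. The enthalpy of activation is the difference in enthalpy between the saddle point and the reactant, with the thermal terms and the pressure-volume term included beside the zero-point energy. The calculation finds a 23.0 kcal/mol barrier in enthalpy above the reactant at its lowest located minimum at ωB97M-V/def2-TZVP//B3LYP-D3(BJ)/def2-SVP in the gas phase. Free energy comes next, and the step has a 25.4 kcal/mol barrier in free energy (harmonic, 1 atm) above the reactant at its lowest located minimum at ωB97M-V/def2-TZVP//B3LYP-D3(BJ)/def2-SVP in the gas phase. With the other standard state, the figure is a 25.4 kcal/mol barrier in free energy (harmonic, 1 M) above the reactant at its lowest located minimum at ωB97M-V/def2-TZVP//B3LYP-D3(BJ)/def2-SVP in the gas phase. The treatment of the low modes is the remaining choice, which gives a 24.9 kcal/mol barrier in free energy (low modes after Grimme, 1 atm) above the reactant at its lowest located minimum at ωB97M-V/def2-TZVP//B3LYP-D3(BJ)/def2-SVP in the gas phase. In the other standard state, that treatment gives a 24.9 kcal/mol barrier in free energy (low modes after Grimme, 1 M) above the reactant at its lowest located minimum at ωB97M-V/def2-TZVP//B3LYP-D3(BJ)/def2-SVP in the gas phase.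

The same comparison can also be made with the functional that produced the geometries. Going from electronic energy to electronic energy with zero-point energy at B3LYP-D3(BJ)/def2-SVP in the gas phase moves the barrier, counted from the reactant at its lowest located minimum, by 0.8 kcal/mol, which counts as about the same. Going from electronic energy to enthalpy at B3LYP-D3(BJ)/def2-SVP in the gas phase lowers the barrier, counted from the reactant at its lowest located minimum, by 1.6 kcal/mol. Going from electronic energy to free energy (harmonic, 1 atm) at B3LYP-D3(BJ)/def2-SVP in the gas phase moves the barrier, counted from the reactant at its lowest located minimum, by 0.9 kcal/mol, which counts as about the same. Going from electronic energy to free energy (low modes after Grimme, 1 atm) at B3LYP-D3(BJ)/def2-SVP in the gas phase moves the barrier, counted from the reactant at its lowest located minimum, by 0.3 kcal/mol, which counts as about the same.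

What remains is the level of theory, with the structures left untouched. With the saddle point and the minima on both sides kept as optimised at B3LYP-D3(BJ)/def2-SVP, the barrier in electronic energy above the reactant at its lowest located minimum in the gas phase comes to 23.9 kcal/mol at B3LYP-D3(BJ)/def2-SVP, 22.0 kcal/mol at B3LYP/6-31G(d), 26.0 kcal/mol at ωB97X-D/def2-TZVP and 24.6 kcal/mol at ωB97M-V/def2-TZVP. Read as a shift, going from B3LYP-D3(BJ)/def2-SVP to B3LYP/6-31G(d)//B3LYP-D3(BJ)/def2-SVP, in electronic energy in the gas phase, lowers the barrier, counted from the reactant at its lowest located minimum, by 1.9 kcal/mol. Read the same way, going from B3LYP-D3(BJ)/def2-SVP to ωB97X-D/def2-TZVP//B3LYP-D3(BJ)/def2-SVP, in electronic energy in the gas phase, raises the barrier, counted from the reactant at its lowest located minimum, by 2.1 kcal/mol.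

Last comes where the step leads, the ring `O=[N+]([O-])c1cccc(C2=CCN=N2)c1`. The step shows a reaction energy of -8.6 kcal/mol in electronic energy between the minima at the two ends of the path at B3LYP-D3(BJ)/def2-SVP in the gas phase. The calculation finds a reaction energy of -15.6 kcal/mol in electronic energy between the minima at the two ends of the path at ωB97M-V/def2-TZVP//B3LYP-D3(BJ)/def2-SVP in the gas phase.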